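In the reaction as drawn, `C/[N+:1]([CH2-:9])=[CH:4]\C#N.CN(C)C(=O)[CH:5]=[CH2:6]>>CN(C)C(=O)[C@H:5]1[CH2:9][N:1](C)[C@@H:4](C#N)[CH2:6]1`, a cyano group stands on C4 of the ylide and a dimethylcarbamoyl group stands on C5 of the alkene.

The step drawn here, read from left to right, is a 1,3-dipolar cycloaddition of an azomethine ylide to an alkene.

The left side holds two separate molecules. The ylide, `[CH2-:9]/[N+:1](C)=[CH:4]/C#N`, has a formal positive charge on N1 and a formal negative charge on C9, a methylene end; C4 bears one hydrogen. The alkene, `[CH2:6]=[CH:5]C(=O)N(C)C`, has its double bond between C5, which bears one hydrogen, and C6, a methylene end with no substituent. The right side holds one molecule, `CN(C)C(=O)[C@@H]1C[C@H](C#N)N(C)C1`, with no formal charges.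

Two bonds are new on the product side. C4-C6 forms between the cyano-bearing carbon of the ylide and the unsubstituted end of the alkene. C9-C5 forms between the methylene end of the ylide and the carbon that bears the dimethylcarbamoyl group. C6-C5 drops to a single bond. The double bond at N1 in the ylide is a single bond in the product, and no bond is drawn as broken. The new bonds close a ring of five atoms, in the sequence C5, C9, N1, C4, C6. C4 and C5 are stereocentres in the product as drawn, and neither is a stereocentre on the left side.

In this class two molecules become one; both reaction energies are differences between the separate, relaxed molecules of the two sides, product side less reactant side; geometries, harmonic frequencies and energies are all computed at B3LYP-D3(BJ)/def2-SVP in the gas phase. The correction of this step is +5.2 kcal/mol: its reaction energy is -57.1 kcal/mol in electronic energy and -51.9 kcal/mol with zero-point energy. Zero-point energy is what vibrations hold even at absolute zero; where two molecules join, part of their translation and rotation turns into new vibrations, which add to the product side's zero-point energy. Over 22,029 computed steps of every class in which two molecules become one (up to 28 non-hydrogen atoms), the median correction is +4.5 kcal/mol, four in five from +3.4 kcal/mol to +5.6 kcal/mol; where no class is known, add 4.5 kcal/mol to the electronic reaction energy and keep a margin of 1.1 kcal/mol. That count is mostly of cycloadditions, though, and a whole class of any kind can lie outside its margin. In this one class 449 steps are counted: median correction +5.2 kcal/mol, four fifths of them between +4.6 kcal/mol and +6.3 kcal/mol; this step lies inside that range. For a further step of the class: add 5.2 kcal/mol to its electronic reaction energy to obtain the one with zero-point energy; margin 1.1 kcal/mol (how far that range reaches from its median); it is the correction's spread that the margin measures: how accurate the reaction energy is at this level is another matter. Here the rule by the count of molecules yields -52.6 kcal/mol and the calculation -51.9 kcal/mol: a gap of 0.7 kcal/mol, inside that rule's margin of 1.1 kcal/mol. With the class's median, -57.1 kcal/mol plus 5.2 kcal/mol, the estimate for this step, -51.9 kcal/mol, meets the computed value to the tenth; the nearer estimate is the class's. With the geometries unchanged, a better level, ωB97M-V/def2-TZVP, gives this step an electronic reaction energy of -65.0 kcal/mol.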